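I start with the bonds in `CO[C:1](=[O:5])[CH-:7][N+:3]#[C:4]c1cccnc1>>CO[c:1]1[o:5][c:4](-c2cccnc2)[n:3][cH:7]1`. C4-O5 forms. No bond breaks as drawn. C1-O5 drops to a single bond. C7-C1 gains double-bond character. C4-N3 is drawn triple on the left and double on the right. On the left, N3 carries the positive charge and C7 the negative one. The product has neither charge. O5 is the carbonyl oxygen of the ester group. C4 is the carbon that bears the pyridine ring. The new bond joins those two atoms, so a ring closes. The product has a five-membered ring, and its methoxy group stays on C1.

The step drawn here, read from left to right, is a ring closure of a C-acyl nitrile ylide to an oxazole.

Now I list what I have to pin down. How high is the barrier of this one saddle point? From which starting point do I count it? How far does the number move with the level of theory? How far does it move with the medium?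

I need an energy now, and a convention comes with it. Energies are given in electronic energy at ωB97M-V/def2-TZVP//B3LYP-D3(BJ)/def2-SVP in the gas phase and a barrier is counted from the reactant at its lowest located minimum, unless something else is named. For this closure the calculation gives a 6.2 kcal/mol barrier above the reactant at its lowest located minimum, in electronic energy at ωB97M-V/def2-TZVP//B3LYP-D3(BJ)/def2-SVP in the gas phase.

Now the starting point. The step has one reactant, so no complex of two partners enters. The minimum at the reactant end of the path is a starting point of its own. Here the climb comes out as a 6.2 kcal/mol barrier above the minimum at the reactant end of the path, in electronic energy at ωB97M-V/def2-TZVP//B3LYP-D3(BJ)/def2-SVP in the gas phase.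

Next, the level of theory. I hold the geometries and change only the method. Keeping the structures of the saddle point and of the minima on both sides as B3LYP-D3(BJ)/def2-SVP gave them, the barrier in electronic energy above the reactant at its lowest located minimum in the gas phase is 6.0 kcal/mol at B3LYP-D3(BJ)/def2-SVP, 6.6 kcal/mol at B3LYP-D3(BJ)/def2-TZVP, 7.7 kcal/mol at M06-2X/6-311+G(d,p), 7.0 kcal/mol at ωB97X-D/def2-SVP and 6.2 kcal/mol at ωB97M-V/def2-TZVP.

Now I take the shifts one at a time. I begin with the same method in a new basis. From B3LYP-D3(BJ)/def2-SVP to B3LYP-D3(BJ)/def2-TZVP//B3LYP-D3(BJ)/def2-SVP the barrier, counted from the reactant at its lowest located minimum, moves by 0.6 kcal/mol: the two values count as about the same; both barriers are in electronic energy in the gas phase. Then I change the method. From B3LYP-D3(BJ)/def2-SVP to M06-2X/6-311+G(d,p)//B3LYP-D3(BJ)/def2-SVP the barrier, counted from the reactant at its lowest located minimum, rises by 1.7 kcal/mol; both barriers are in electronic energy in the gas phase. One comparison remains. From B3LYP-D3(BJ)/def2-SVP to ωB97X-D/def2-SVP//B3LYP-D3(BJ)/def2-SVP the barrier, counted from the reactant at its lowest located minimum, moves by 1.0 kcal/mol: the two values count as about the same; both barriers are in electronic energy in the gas phase.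

Last, the medium, with four continuum settings to go through. I begin with one solvent. The barrier, counted from the reactant at its lowest located minimum, rises by 1.7 kcal/mol on the way from the gas phase into a conductor-like polarizable continuum model of acetonitrile, at B3LYP-D3(BJ)/def2-SVP, in electronic energy. Now the other model for that same solvent. The barrier, counted from the reactant at its lowest located minimum, rises by 1.8 kcal/mol on the way from the gas phase into the SMD (solvation model based on density) continuum model of acetonitrile, at B3LYP-D3(BJ)/def2-SVP, in electronic energy. Then I change the solvent. The barrier, counted from the reactant at its lowest located minimum, moves by 1.0 kcal/mol on the way from the gas phase into a conductor-like polarizable continuum model of toluene, at B3LYP-D3(BJ)/def2-SVP, in electronic energy: the two values count as about the same. Its second model comes next. The barrier, counted from the reactant at its lowest located minimum, rises by 1.4 kcal/mol on the way from the gas phase into the SMD (solvation model based on density) continuum model of toluene, at B3LYP-D3(BJ)/def2-SVP, in electronic energy.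

Where does the step lead? It leads to the closed ring. The path has a reaction energy of -23.0 kcal/mol between the minima at the two ends of the path, in electronic energy at B3LYP-D3(BJ)/def2-SVP in the gas phase. The step has a reaction energy of -29.4 kcal/mol between the minima at the two ends of the path, in electronic energy at ωB97M-V/def2-TZVP//B3LYP-D3(BJ)/def2-SVP in the gas phase.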